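`CO[C@@:2]1(C)[CH2:5][CH:6]=[N:9]1>>CO/[C:2](C)=[N:9]\[CH:6]=[CH2:5]`

`Cc1ccc([C@@:2]2(C)[CH2:5][CH:6]=[N:9]2)cc1>>Cc1ccc(/[C:2](C)=[N:9]\[CH:6]=[CH2:5])cc1`

As drawn, from left to right, either reaction is a four-electron ring opening of a 1-azetine.

The two drawings differ at one place only: the group on C2, which is a methoxy group in the methoxy member and a 4-methylphenyl group in the 4-methylphenyl member. In the methoxy member, an oxygen links this group to C2. In the 4-methylphenyl member, a carbon of a benzene ring makes that link, and the ring's methyl group stands opposite it. Each starting molecule is a four-membered ring of C2, C5, C6 and N9. C6 and N9 share a double bond, C6 carries one hydrogen and C5 carries two. Outside the ring, C2 also bears a methyl group.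

In both members, C5-C2 breaks and the ring opens. No new bond forms between atoms that were apart. In the same step, C5-C6 rises to a double bond, N9-C2 rises to a double bond, and C6-N9 drops to a single bond. The changed group sits directly on C2, an atom at one end of the breaking bond, and its own link to C2 stays intact. Each product is an open chain running from the methylene carbon C5 through C6 and N9 to C2, with the single bond C6-N9 between two double bonds.

The numbers compared are electronic energies at B3LYP-D3(BJ)/def2-SVP; a barrier means, for both members, the height above the reactant at its lowest located minimum; no lower barrier is named where the two lie within 1.0 kcal/mol; the geometries come from the gas phase for both media.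

In the gas phase, the methoxy member has a barrier of 30.7 kcal/mol and the 4-methylphenyl member one of 32.8 kcal/mol; between the two lies a gap of 2.1 kcal/mol, the methoxy member being the lower.

In a conductor-like polarizable continuum model of acetonitrile the calculation gives 31.1 kcal/mol for the methoxy member and 32.8 kcal/mol for the 4-methylphenyl member; the gap is 1.7 kcal/mol, and the lower barrier is the methoxy member's.

From the gas phase to the conductor-like model of acetonitrile the methoxy member's barrier moves by +0.4 kcal/mol and the 4-methylphenyl member's by 0.0 kcal/mol; the 4-methylphenyl member's barrier less the methoxy member's makes a gap of +2.1 kcal/mol before the change and of +1.7 kcal/mol after, a move of 0.4 kcal/mol.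

Among 399 counted pairs that 336 reactions of the class form, the median size of a barrier's move is 0.4 kcal/mol, that of a gap's move 0.4 kcal/mol; 0.9 kcal/mol or less holds for eight of ten gaps; where the gap is called in the gas phase, in 266 pairs, the order holds in the conductor-like model of acetonitrile in 248, turns in none and is too close to call in 18; the count holds this pair too.

As for a further pair of this class, the gap in the conductor-like model of acetonitrile is usually found within 0.9 kcal/mol of the gap in the gas phase; a barrier by itself moves by 0.4 kcal/mol in the median, no further than a gap (0.4 kcal/mol); what is counted is how the change of medium carries through a pair, not the error of the continuum model.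

For this pair the gap's move is 0.4 kcal/mol: within the 0.9 kcal/mol of eight in ten; the methoxy member has the lower barrier in the gas phase and in the conductor-like model of acetonitrile alike: the order holds.

How often such an estimate holds was counted on some computed cases of the class; for further cases it may hold less often.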